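`COC(=O)CC(C)(C)[CH:4]=[O+:5][BH3-:3]`

The aldehyde carbon C4 and its oxygen O5, which bears a borane unit, stand at one end of the chain in `COC(=O)CC(C)(C)[CH:4]=[O+:5][BH3-:3]>>COC(=O)CC(C)(C)[CH2:4][O:5][BH2:3]`. As drawn, from left to right, this step is a hydride shift from boron to carbon in the Lewis adduct of a borane and a carbonyl compound. In the reactant, C4 carries one hydrogen, a double bond to O5 and a neighbouring carbon with two methyl groups. That neighbouring carbon also bears a methylene group, which joins it to the methyl ester at the other end of the chain. O5 is bonded to C4 and B3 and is drawn with a formal positive charge. B3 carries three hydrogens, one of them H3, and is drawn with a formal negative charge. In the product, H3-C4 forms and B3-H3 breaks, while C4-O5 drops to a single bond. C4 is now a methylene carbon bearing the former H3 and its original hydrogen. O5 links C4 to B3 through two single bonds, and B3 carries two hydrogens. The product is drawn with no formal charge on O5 or B3. Every barrier is taken from the reactant at its lowest located minimum; nothing was optimised in a solvent model: the gas-phase geometries are kept, and the energy in such a model is computed on them as they are; barriers are told in electronic energy, at B3LYP-D3(BJ)/def2-SVP. The barrier of this step is 16.4 kcal/mol in the gas phase, 19.7 kcal/mol in a conductor-like polarizable continuum model of acetonitrile; that makes a shift of +3.3 kcal/mol. Across the 257 steps counted in this class, the shifts centre on a median of +2.8 kcal/mol, with eight of ten inside +2.0 kcal/mol to +3.4 kcal/mol; this step, itself counted, lies within that span. With a further step of the class in view, add 2.8 kcal/mol to the value in the gas phase, and the result estimates that step's barrier in the conductor-like model of acetonitrile; that estimate has a margin of 0.8 kcal/mol (so far does the span reach from its median); no error of a continuum model is in that margin, only the spread of the shift. Worked through for this step, 16.4 kcal/mol plus 2.8 kcal/mol equals 19.2 kcal/mol; in the conductor-like model of acetonitrile the calculation finds 19.7 kcal/mol, so that 0.5 kcal/mol lies between the two, inside the margin; the barrier in the gas phase, left as it is, lies 3.3 kcal/mol from the value computed in the conductor-like model of acetonitrile.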